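Which bonds have to be made and broken, label by label, in `[CH3:5][OH:3].N#CC/[N:7]=[CH:9]/c1ccccc1>>[CH2:5]=[O:3].N#CC[NH:7][CH2:9]c1ccccc1`?

The step drawn here, read from left to right, is an uncatalysed transfer of two hydrogens from an alcohol to an imine.

Two bonds form, H5-C9 and H3-N7. Two bonds break, H5-C5 and O3-H3. H5 passes from C5 to C9, and H3 passes from O3 to N7.

What are the two molecules on the left? One is methanol: C5 carries three hydrogens, H5 among them, and O3 carries H3. The other is an imine: N7 is double-bonded to C9 and single-bonded to a cyanomethyl group, a methylene carbon that bears the cyano group. C9 carries one hydrogen and a phenyl ring.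

What stands on the right? One product is formaldehyde: C5 has two hydrogens, O3 has none, and C5-O3 rises to a double bond. The other product is an amine: C9-N7 drops to a single bond, and N7 bears the former H3 and the cyanomethyl group. C9 is now a methylene carbon, with the former H5 and one further hydrogen on it, joined to the phenyl ring.

Are there formal charges at the reacting atoms? All four molecules are drawn neutral.

By reaction energy is meant the difference between the separate, relaxed molecules of the two sides; one set of geometries, optimised at B3LYP-D3(BJ)/def2-SVP, serves both levels; the energies are electronic, in the gas phase. The reaction energy of this step is 0.8 kcal/mol at B3LYP-D3(BJ)/def2-SVP, 1.3 kcal/mol at ωB97M-V/def2-TZVP, a shift of +0.5 kcal/mol. In this class, with 168 steps counted, the median shift is +1.7 kcal/mol, with eight of ten between +0.2 kcal/mol and +2.8 kcal/mol; among those counted, this step lies inside that span. For a further step of this class, add 1.7 kcal/mol to the value at B3LYP-D3(BJ)/def2-SVP, and the result estimates its reaction energy at ωB97M-V/def2-TZVP, allowing 1.5 kcal/mol, as far as that span reaches from the median; it is the shift's spread that the margin measures: how near either level comes to the true value is another matter. For this step the rule yields 0.8 kcal/mol plus 1.7 kcal/mol, that is 2.5 kcal/mol; at ωB97M-V/def2-TZVP the calculation gives 1.3 kcal/mol; 1.2 kcal/mol apart, inside the margin.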